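Start with what sits on and next to the reacting atoms, which you can read straight off the drawing: `C[C@]1(S(C)(=O)=O)C[C@H:4]2[CH:2]=[N:9][C@:1]1(C)[N:3]=[N:5]2>>C[C@]1(S(C)(=O)=O)C[CH:4]=[CH:2][N:9]=[C:1]1C.[N:5]#[N:3]`. The step drawn here, read from left to right, is a retro-Diels-Alder loss of dinitrogen from the bicyclic adduct of an azine and an alkene. What does C1 carry in the reactant `C[C@:1]12[N:9]=[CH:2][C@H:4](C[C@]1(C)S(C)(=O)=O)[N:5]=[N:3]2`? It bears a methyl group, and it is bonded to N3, to N9 and to a ring carbon that holds a further methyl group and the methylsulfonyl group. And C4? It bears one hydrogen, and it is bonded to N5, to C2 and to a methylene carbon, the neighbour of that substituted ring carbon. Three bridges of two atoms each join C1 and C4: N3 and N5, then N9 and C2, then the methylene carbon and the substituted carbon. Which bonds are gone on the product side? C1-N3 and N5-C4 break. N3 and N5 leave as dinitrogen, `[N:5]#[N:3]`, and you see N3-N5 drawn double in the reactant and triple in that small molecule. What is the other product? It is `C[C:1]1=[N:9][CH:2]=[CH:4]C[C@]1(C)S(C)(=O)=O`, a six-membered ring with one nitrogen, N9. In that ring, C4-C2 rises to a double bond, C2-N9 drops to a single bond, and C1-N9 rises to a double bond. A reaction energy is the difference between the separate, relaxed molecules of the two sides; both levels are run on one set of geometries, from B3LYP-D3(BJ)/def2-SVP; all energies are electronic energies in the gas phase. For this step the calculation gives a reaction energy of -35.3 kcal/mol at B3LYP-D3(BJ)/def2-SVP and of -37.8 kcal/mol at ωB97M-V/def2-TZVP; that is a shift of -2.5 kcal/mol. In this class, with 538 steps counted, the median shift is -3.1 kcal/mol, with eight of ten between -3.6 kcal/mol and -2.4 kcal/mol; this step, one of those counted, lies inside that span. Given a further step of the class, the class's rule gives that step's reaction energy at ωB97M-V/def2-TZVP as the one at B3LYP-D3(BJ)/def2-SVP less 3.1 kcal/mol; 0.7 kcal/mol is the margin (how far that span reaches from its median); the margin tells how well the one level can stand in for the other in this class, not how accurate either is. On this step: -35.3 kcal/mol less 3.1 kcal/mol gives -38.4 kcal/mol; the calculation at ωB97M-V/def2-TZVP has -37.8 kcal/mol; the two values lie 0.6 kcal/mol apart, inside the margin.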